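A: Take the groups around the reacting atoms in `COc1cc(C)[n:9][c:1]([N:3]=[N+:6]=[N-:8])c1>>COc1cc(C)[n:9]2[c:1](c1)[n:3][n:6][n:8]2`: the azide chain N3, N6, N8 hangs on C1, and C1 is bonded to the ring nitrogen N9. The other carbon beside N9 carries a methyl group, and a methoxy group stands opposite N9 across the ring.

B: Which bond is new?

A: N9-N8 forms, and this closes a ring through C1, N3 and N6.

A: As drawn, from left to right, this step is an azide-tetrazole ring closure.

B: What would someone expect from the structures alone?

A: The forecaster pictured the lone pair of N9 attacking N8. The forecaster argued that the methoxy and methyl groups should make N9 more nucleophilic. It expected those groups to stabilise the closed form against the open azide. The forecaster reasoned that the closure should be downhill, and it thought the donating groups should push it further. The forecaster reasoned that the barrier should come from the geometric reorganisation of bending the azide.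

B: Then let us have the energies, and first their convention.

A: Unless something else is named, an energy here is an electronic energy at ωB97M-V/def2-TZVP on geometries from B3LYP-D3(BJ)/def2-SVP in the gas phase and a barrier is counted from the reactant at its lowest located minimum.

B: How high is the climb?

A: In the calculation it comes out as a barrier of 19.0 kcal/mol above the reactant at its lowest located minimum, in electronic energy at ωB97M-V/def2-TZVP//B3LYP-D3(BJ)/def2-SVP in the gas phase. The blind forecast of 22.0 kcal/mol for the barrier in electronic energy above the reactant at its lowest located minimum at ωB97M-V/def2-TZVP//B3LYP-D3(BJ)/def2-SVP in the gas phase lies 3.0 kcal/mol over the calculated value.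

B: Now go through the other kinds of energy.

A: First comes a barrier of 18.6 kcal/mol above the reactant at its lowest located minimum, in electronic energy with zero-point energy at ωB97M-V/def2-TZVP//B3LYP-D3(BJ)/def2-SVP in the gas phase. Next stands a barrier of 18.0 kcal/mol above the reactant at its lowest located minimum, in enthalpy at ωB97M-V/def2-TZVP//B3LYP-D3(BJ)/def2-SVP in the gas phase.

B: And the free energy of activation?

A: That is the difference in free energy between the saddle point and the reactant minimum, the quantity that enters a rate expression. The saddle point lies at a barrier of 19.6 kcal/mol above the reactant at its lowest located minimum, in free energy (harmonic, 1 atm) at ωB97M-V/def2-TZVP//B3LYP-D3(BJ)/def2-SVP in the gas phase.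

B: What about the low modes?

A: Their treatment brings a barrier of 19.3 kcal/mol above the reactant at its lowest located minimum, in free energy (low modes after Grimme, 1 atm) at ωB97M-V/def2-TZVP//B3LYP-D3(BJ)/def2-SVP in the gas phase.

B: And the standard state?

A: One entry reads a barrier of 19.6 kcal/mol above the reactant at its lowest located minimum, in free energy (harmonic, 1 M) at ωB97M-V/def2-TZVP//B3LYP-D3(BJ)/def2-SVP in the gas phase. Its partner reads a barrier of 19.3 kcal/mol above the reactant at its lowest located minimum, in free energy (low modes after Grimme, 1 M) at ωB97M-V/def2-TZVP//B3LYP-D3(BJ)/def2-SVP in the gas phase.

B: Keep the geometries and vary the method: what then?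

A: One set of structures, the saddle point and the minima on both sides as optimised at B3LYP-D3(BJ)/def2-SVP, gives a barrier in electronic energy above the reactant at its lowest located minimum in the gas phase of 19.2 kcal/mol at B3LYP-D3(BJ)/def2-SVP, 21.5 kcal/mol at M06-2X/6-311+G(d,p), 19.6 kcal/mol at PBE0-D3(BJ)/def2-SVP, 20.6 kcal/mol at ωB97X-D/def2-SVP and 19.0 kcal/mol at ωB97M-V/def2-TZVP.

B: Set each against the method of the geometry.

A: With B3LYP-D3(BJ)/def2-SVP as the reference, M06-2X/6-311+G(d,p)//B3LYP-D3(BJ)/def2-SVP gives a barrier, counted from the reactant at its lowest located minimum, that is 2.3 kcal/mol higher, in electronic energy in the gas phase. With B3LYP-D3(BJ)/def2-SVP as the reference, ωB97X-D/def2-SVP//B3LYP-D3(BJ)/def2-SVP gives a barrier, counted from the reactant at its lowest located minimum, that is 1.4 kcal/mol higher, in electronic energy in the gas phase. With B3LYP-D3(BJ)/def2-SVP as the reference, PBE0-D3(BJ)/def2-SVP//B3LYP-D3(BJ)/def2-SVP moves the barrier, counted from the reactant at its lowest located minimum, by no more than 0.4 kcal/mol, in electronic energy in the gas phase: the two values count as about the same.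

B: And the continuum media?

A: At B3LYP-D3(BJ)/def2-SVP, in electronic energy, a conductor-like polarizable continuum model of toluene in place of the gas phase moves the barrier, counted from the reactant at its lowest located minimum, by 0.6 kcal/mol: the two values count as about the same. At B3LYP-D3(BJ)/def2-SVP, in electronic energy, the SMD (solvation model based on density) continuum model of toluene in place of the gas phase lowers the barrier, counted from the reactant at its lowest located minimum, by 1.3 kcal/mol. At B3LYP-D3(BJ)/def2-SVP, in electronic energy, a conductor-like polarizable continuum model of acetonitrile in place of the gas phase lowers the barrier, counted from the reactant at its lowest located minimum, by 1.2 kcal/mol. At B3LYP-D3(BJ)/def2-SVP, in electronic energy, the SMD (solvation model based on density) continuum model of acetonitrile in place of the gas phase lowers the barrier, counted from the reactant at its lowest located minimum, by 2.0 kcal/mol.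

B: Where does the step lead?

A: The path ends with a reaction energy that comes to -5.9 kcal/mol between the minima at the two ends of the path, in electronic energy at ωB97M-V/def2-TZVP//B3LYP-D3(BJ)/def2-SVP in the gas phase. The closure also shows a reaction energy that comes to -5.9 kcal/mol between the reactant and the product, each at its lowest located minimum, in electronic energy at ωB97M-V/def2-TZVP//B3LYP-D3(BJ)/def2-SVP in the gas phase. The step carries a reaction energy that comes to -0.6 kcal/mol between the minima at the two ends of the path, in electronic energy at B3LYP-D3(BJ)/def2-SVP in the gas phase. The blind forecast of -7.0 kcal/mol for the reaction energy in electronic energy between the reactant and the product, each at its lowest located minimum at ωB97M-V/def2-TZVP//B3LYP-D3(BJ)/def2-SVP in the gas phase lies 1.1 kcal/mol under the calculated value and counts as a hit.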